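What happens, bond by bond, along the path of the reaction `C[C@@H](O)[CH2:7][CH2:4][CH:8]=O>>C[C@@H](O)[CH:7]=[CH2:4].O=[CH2:8]`, where does its transition state lie, and how high is its barrier?

C8 is the aldehyde carbon: it carries the carbonyl oxygen and one hydrogen, and its only carbon neighbour is the methylene carbon C4. C4 is bonded to C7, a second methylene carbon. C7 carries H7 and is bonded to the carbon that bears the hydroxyl group and the methyl group. That carbon is a stereocentre, and none of its bonds is among those that change. The reactant is open-chain, and neither product holds a ring.

Comparing the two sides, C4-C8 breaks, C7-H7 breaks, and C8-H7 forms, while C7-C4 rises to a double bond. So two bonds break and one forms. The aldehyde carbon leaves with its oxygen and with H7 as formaldehyde, and the part that stays ends in a double bond between C7 and C4. H7 passes from one carbon to another, and the reacting atoms C7, C4, C8 and H7 form a ring of four atoms at the transition state.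

The forecaster reasoned that a hydrogen passing from carbon to carbon through a cyclic array would pay for it in the barrier. The forecaster assumed C4-C8 to be weaker than C7-H7. Stretching C4-C8 should build radical or carbanion character at C4 and C8. That character should make the transfer of H7 feasible. The forecaster expected C4-C8 to change before C7-H7. The forecaster reasoned that an endothermic fragmentation into two fragments should place the transition state late. It pictured the two bond changes as offset in time, and it concluded that the path would pass a single saddle in one stage.

Now to the path, from the reactant end to the product end, with one stop near the start of the stretch in which the bonds change and one past the transition state. Throughout, barriers are counted from the minimum at the reactant end of the path; unless something else is named they are given in electronic energy, in the gas phase, at B3LYP-D3(BJ)/def2-SVP. For the bonds, by bond order is meant the Wiberg bond order in the IAO basis, by charge the IAO charge.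

Three atom pairs are worth watching: C8-H7, C7-H7 and C4-C8. What do they look like near the start of the stretch? At 2% of the stretch of the path in which the bonds change the electronic energy at B3LYP-D3(BJ)/def2-SVP in the gas phase is 21.4 kcal/mol above the minimum at the reactant end of the path, with C8-H7 at 1.83 Å (bond order 0.05), C7-H7 at 1.12 Å (0.88), C4-C8 at 1.54 Å (0.97).

The next place to look is the top of the path. Where does the transition state lie? The transition state comes at 42% of the stretch of the path in which the bonds change. How high does it stand? In the calculation the climb comes out as a barrier in electronic energy above the minimum at the reactant end of the path at B3LYP-D3(BJ)/def2-SVP in the gas phase that comes to 69.5 kcal/mol. Beside it stands a barrier in electronic energy above the minimum at the reactant end of the path at ωB97M-V/def2-TZVP//B3LYP-D3(BJ)/def2-SVP in the gas phase that comes to 69.5 kcal/mol. On the height, the blind forecast of 62.0 kcal/mol for the barrier in electronic energy above the minimum at the reactant end of the path at B3LYP-D3(BJ)/def2-SVP in the gas phase was 7.5 kcal/mol too low.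

How do the bonds stand against one another at that point? At the transition state, C8-H7 is further along than C4-C8, and at the transition state, C4-C8 is less advanced than C7-H7. The blind forecast that the transition state would be late holds: judged by how far the bond changes have come, the transition state is late.

Do the bonds change together or one after the other? Take the two bonds that break. C7-H7 is half changed at 30% of the stretch of the path in which the bonds change, and C4-C8 is half changed at 56% of that stretch. For the sequence, the blind forecast that C4-C8 would change before C7-H7 along the path does not hold: along the path C4-C8 lags behind C7-H7. Set beside the forming bond, along the path C4-C8 lags behind C8-H7.

How many stages does the path have? The blind forecast that the path would run in one stage holds: along the path the bonds change in one stage.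

Past the transition state the three atom pairs are worth one more look. At 51% of the stretch of the path in which the bonds change the electronic energy at B3LYP-D3(BJ)/def2-SVP in the gas phase is 67.0 kcal/mol above the minimum at the reactant end of the path, with C8-H7 at 1.16 Å (bond order 0.77), C7-H7 at 1.84 Å (0.09), C4-C8 at 1.76 Å (0.57). The point at 51% of that stretch is not the path's end: its energy stands 40.5 kcal/mol above the minimum at the product end of the path. The calculation gives a reaction energy of 26.5 kcal/mol in electronic energy between the minima at the two ends of the path at B3LYP-D3(BJ)/def2-SVP in the gas phase.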